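In the diene `CO/[CH:8]=[CH:5]/[CH:1]=[CH2:7]` a methoxy group sits on C8, while the other terminus, C7, is an unsubstituted methylene end. In the second molecule, `O=C1OC(=O)[CH:4]=[CH:6]1`, the double bond C6-C4 lies inside a five-membered ring, and each of its two carbons is attached to a carbonyl group of the anhydride. The product `CO[C@H:8]1[CH:5]=[CH:1][CH2:7][C@H:6]2C(=O)OC(=O)[C@@H:4]12` contains two new bonds, C7-C6 and C8-C4. C1-C5 rises to a double bond, whereas C7-C1, C5-C8 and C6-C4 each drop to a single bond. At the transition state, which is endo, the reacting atoms form a ring of six atoms.

The forecaster reasoned that the methoxy group pushes electron density into the diene and that the two carbonyl groups pull it out of the other double bond. Such a pairing should bring the frontier orbitals of the two molecules close in energy, and the barrier was expected to lie below that of an unsubstituted pair. The forecaster thought that the cost of bringing the diene into its reactive shape would keep the climb from vanishing. For the reaction energy, the forecaster argued that two pi bonds are exchanged for two sigma bonds, so a strong release of energy was expected.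

A convention is needed at this point: what follows is electronic energy at ωB97M-V/def2-TZVP on geometries from B3LYP-D3(BJ)/def2-SVP in the gas phase wherever nothing else is named, with each barrier counted from the separated molecules. For this saddle point the calculation yields a barrier of 10.2 kcal/mol in electronic energy above the separated molecules at ωB97M-V/def2-TZVP//B3LYP-D3(BJ)/def2-SVP in the gas phase. The blind forecast of 11.0 kcal/mol for the barrier in electronic energy above the separated molecules at ωB97M-V/def2-TZVP//B3LYP-D3(BJ)/def2-SVP in the gas phase lies 0.8 kcal/mol over the calculated value and counts as a hit. On the energy of the whole step, the blind forecast of -37.0 kcal/mol for the reaction energy in electronic energy between the separate, relaxed molecules of the two sides at ωB97M-V/def2-TZVP//B3LYP-D3(BJ)/def2-SVP in the gas phase lies 5.9 kcal/mol over the calculated value.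

The same saddle point carries other numbers once the kind of energy is changed. Zero-point energy is the vibrational energy that a molecule keeps even in its lowest vibrational state. With it included, the result is a barrier of 12.0 kcal/mol in electronic energy with zero-point energy above the separated molecules at ωB97M-V/def2-TZVP//B3LYP-D3(BJ)/def2-SVP in the gas phase. The thermal terms then lead to a barrier of 11.3 kcal/mol in enthalpy above the separated molecules at ωB97M-V/def2-TZVP//B3LYP-D3(BJ)/def2-SVP in the gas phase. Next in the series stands a barrier of 25.1 kcal/mol in free energy (harmonic, 1 atm) above the separated molecules at ωB97M-V/def2-TZVP//B3LYP-D3(BJ)/def2-SVP in the gas phase. A different handling of the low modes gives a barrier of 25.7 kcal/mol in free energy (low modes after Grimme, 1 atm) above the separated molecules at ωB97M-V/def2-TZVP//B3LYP-D3(BJ)/def2-SVP in the gas phase, and the other standard state gives a barrier of 23.8 kcal/mol in free energy (low modes after Grimme, 1 M) above the separated molecules at ωB97M-V/def2-TZVP//B3LYP-D3(BJ)/def2-SVP in the gas phase.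

The level of theory is the remaining variable: with the saddle point and the minima on both sides kept as optimised at B3LYP-D3(BJ)/def2-SVP, the barrier in electronic energy above the separated molecules in the gas phase comes to 2.7 kcal/mol at B3LYP-D3(BJ)/def2-SVP, 13.7 kcal/mol at B3LYP/6-31G(d), 2.6 kcal/mol at B3LYP-D3(BJ)/6-31G(d), 0.5 kcal/mol at PBE0-D3(BJ)/def2-SVP and 10.2 kcal/mol at ωB97M-V/def2-TZVP. Set against the level of the geometry, going from B3LYP-D3(BJ)/def2-SVP to B3LYP/6-31G(d)//B3LYP-D3(BJ)/def2-SVP, in electronic energy in the gas phase, raises the barrier, counted from the separated molecules, by 11.0 kcal/mol. With the dispersion term kept, going from B3LYP-D3(BJ)/def2-SVP to B3LYP-D3(BJ)/6-31G(d)//B3LYP-D3(BJ)/def2-SVP, in electronic energy in the gas phase, moves the barrier, counted from the separated molecules, by 0.1 kcal/mol, which counts as about the same. For the other functional, going from B3LYP-D3(BJ)/def2-SVP to PBE0-D3(BJ)/def2-SVP//B3LYP-D3(BJ)/def2-SVP, in electronic energy in the gas phase, lowers the barrier, counted from the separated molecules, by 2.2 kcal/mol.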